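Start with what hangs on the reacting atoms in `C[C@H:9](N)[NH:2][C:7](=O)O`. C9 is a saturated carbon that carries a methyl group, a free amino group, the hydrogen H9 and the nitrogen N2. N2 bears one hydrogen of its own and is tied to C7, the carbon of a carbamic acid group, which has a doubly bonded oxygen and a hydroxyl group. The products are the amidine `[H]/[N:2]=[C:9](\C)N` and formic acid, `O=[CH:7]O`. To get there, H9 has to leave C9 and land on C7: C9-H9 breaks and C7-H9 forms. The link N2-C7 breaks, and C9-N2 rises to a double bond. The atoms H9, C9, N2 and C7 make up a ring of four atoms at the transition state.

What would one expect from the structures alone? The forecaster reasoned that a hydrogen shift through so small a ring should cost a lot of energy. It thought that the two nitrogens on C9 would push electron density toward that carbon, so that H9 could leave as a hydride. The forecaster judged that C7 would take a hydride only reluctantly, since it already carries two oxygens and N2. Weighing these against each other, the forecaster guessed a barrier that would be high but softened by the help from the nitrogens. On the sequence, the forecaster expected the hydride transfer to come first, and it reasoned that N2-C7 would stretch appreciably only once C7 had become tetrahedral. The forecaster pictured a path that would run in two stages over a single saddle, a hydride transfer and then a cleavage of the carbon-nitrogen bond. With the hydrogen expected to be midway at the saddle and the carbon-nitrogen bond thought to be still mostly intact, the forecaster concluded that the transition state would be central.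

Now the path itself, with two conventions up front. For everything below, energies are given in electronic energy at B3LYP-D3(BJ)/def2-SVP in the gas phase, unless something else is named, and a barrier is counted from the minimum at the reactant end of the path. Also, bond orders are Wiberg bond orders in the IAO basis and charges are IAO charges.

The place to look is the top of the path, where H9 sits between its two carbons. The calculation finds that at 35% of the stretch of the path in which the bonds change the electronic energy at B3LYP-D3(BJ)/def2-SVP in the gas phase is 75.2 kcal/mol above the minimum at the reactant end of the path, with C7-H9 at 1.34 Å (bond order 0.55), C9-H9 at 1.72 Å (0.22), N2-C7 at 1.51 Å (0.82). The forecaster expected H9 to be midway, but it is already closer to C7 than to C9 at this point. This is the saddle point, giving a barrier in electronic energy above the minimum at the reactant end of the path at B3LYP-D3(BJ)/def2-SVP in the gas phase that comes to 75.2 kcal/mol. A single-point energy on the same geometry yields a barrier in electronic energy above the minimum at the reactant end of the path at ωB97M-V/def2-TZVP//B3LYP-D3(BJ)/def2-SVP in the gas phase that comes to 76.8 kcal/mol. On the height of the climb, the blind forecast of 47.0 kcal/mol for the barrier in electronic energy above the minimum at the reactant end of the path at B3LYP-D3(BJ)/def2-SVP in the gas phase was 28.2 kcal/mol too low.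

How do the two bonds to H9 behave relative to each other? In the computed path, along the path C9-H9 and C7-H9 change together. The remaining bond to ask about is the one between N2 and C7. The blind forecast that C7-H9 would change before N2-C7 along the path holds: along the path C7-H9 changes before N2-C7. As for where the saddle sits, the forecast that the transition state would be central holds: judged by how far the bond changes have come, the transition state is central.

Past the top, what to watch is how the formic acid fragment comes away from N2. Close to the product end, at 98% of the stretch of the path in which the bonds change the electronic energy at B3LYP-D3(BJ)/def2-SVP in the gas phase is 37.5 kcal/mol above the minimum at the reactant end of the path, with C7-H9 at 1.11 Å (bond order 0.89), C9-H9 at 2.32 Å (0.00), N2-C7 at 2.11 Å (0.18). That leaves the overall shape of the path: the blind forecast that the path would run in two stages does not hold: the path runs in one stage.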